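`[CH:2]#[N+:7][CH2-:6].[CH2:1]=[O:5]>>[CH:2]1=[N:7][CH2:6][O:5][CH2:1]1`

`C[C:2]#[N+:7][CH2-:6].[CH2:1]=[O:5]>>C[C:2]1=[N:7][CH2:6][O:5][CH2:1]1`

The two reactions shown share their class: either one, taken from left to right as drawn, is a 1,3-dipolar cycloaddition of a nitrile ylide to a carbonyl group.

The hydrogen member and the methyl member share formaldehyde on the left-hand side and a single five-membered ring on the right-hand side, a ring holding one oxygen and one nitrogen. Beside the formaldehyde, each left-hand side has a nitrile ylide, with a positive nitrogen, N7, between C2 and the negative methylene end, C6. Each right-hand side is one neutral molecule. It has two bonds that the left-hand side lacks: C2-C1 forms, and C6-O5 forms. C1-O5 drops to a single bond. The triple bond from C2 to nitrogen is a double bond in the ring. No bond breaks as drawn. The one group changed is on C2: the hydrogen member carries a hydrogen there, the methyl member a methyl group. That group sits directly on an atom whose bonds change, on the left-hand side and on the right-hand side alike.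

The level B3LYP-D3(BJ)/def2-SVP and the gas phase are common to the four reaction energies; neither kind of energy has structures of its own: structures and harmonic frequencies are those of B3LYP-D3(BJ)/def2-SVP; which member has the lower, that is the more negative, reaction energy is said only for differences above 1.0 kcal/mol; right-hand side less left-hand side, taken between the separate, relaxed molecules of the two sides: that is either member's reaction energy; the conditions behind a free energy are an ideal gas at 1 atm for each molecule, and 298.15 K; a product that is one molecule has less free motion than the two reactants had, and only the free energy counts that loss of entropy.

The reaction energies in electronic energy are -59.4 kcal/mol (the hydrogen member) and -61.4 kcal/mol (the methyl member), so that the methyl member lies 2.0 kcal/mol lower.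

In free energy, -41.2 kcal/mol is computed as the reaction energy of the hydrogen member, -43.0 kcal/mol as that of the methyl member; the two differ by 1.8 kcal/mol, with the methyl member the lower.

The methyl member's reaction energy less the hydrogen member's equals the energy of an exchange on paper, in which the methyl member's reaction runs forwards and the hydrogen member's backwards.

The hydrogen member's reaction energy shifts by +18.2 kcal/mol between electronic energy and free energy; the methyl member's shifts by +18.4 kcal/mol: the difference goes from -2.0 kcal/mol to -1.8 kcal/mol, a change of 0.2 kcal/mol.

Within the class (35 counted pairs from 33 reactions), by size, reaction energies shift by 19.6 kcal/mol in the median and differences change by 0.6 kcal/mol; eight in ten differences change by no more than 0.8 kcal/mol; of 25 pairs with a lower member in electronic energy, that member is still the lower in free energy in 19, the other one in none, and the call is too close in 6; that count includes this pair.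

For a pair of the class that was not counted, take the difference as it stands in electronic energy and use that value in free energy: eight pairs out of ten stay within 0.8 kcal/mol; the lower member stays the lower in 19 of 25 pairs that can be ranked; single reaction energies are shifted at least twice as much, 19.6 kcal/mol against 0.6 kcal/mol in the median; the counts compare one setting with the other and give no verdict on the harmonic treatment.

For this pair the rule is off by 0.2 kcal/mol, a miss within the 0.8 kcal/mol that covers eight pairs in ten; the methyl member stays the lower member, in electronic energy and in free energy.

How often such an estimate holds was counted on some computed cases of the class; for further cases it may hold less often.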